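Which bonds must be made and broken in the step `FC(F)(F)[C:4](=[NH:9])[O:2][CH2:7]/[CH:5]=[CH:8]\c1cccc(Cl)c1>>FC(F)(F)[C:4]([NH:9][C@H:8](c1cccc(Cl)c1)[CH:5]=[CH2:7])=[O:2]`, and what sits at the reacting atoms on each side?

N9-C8 is the bond to be made and O2-C7 the bond to be broken. The step drawn here, read from left to right, is a [3,3]-sigmatropic rearrangement of an allylic imidate to an amide (the Overman type).

On the left stands the imidate. Its central carbon C4 carries a trifluoromethyl group, a double bond to N9 and a single bond to O2, and N9 bears one hydrogen. O2 is joined to the methylene carbon C7, and C7 is joined to C5, which has one hydrogen and a double bond to C8. C8 has one hydrogen and an aryl ring, a phenyl ring with a chlorine meta to the point of attachment. Across C5-C8 the drawing puts C7 and the aryl ring on the same side, the Z arrangement.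

On the right stands the amide, a trifluoroacetamide. In it, N9-C8 is the new bond, and O2-C7 is gone. C4-O2 rises to a double bond and N9-C4 drops to a single bond, which makes C4 the carbonyl carbon and N9 the amide nitrogen. C7-C5 rises to a double bond and C5-C8 drops to a single bond, which makes C7 a methylene end and C5 with C7 a vinyl group on C8. C8 now bears four different groups: N9, the vinyl group, the aryl ring and one hydrogen. It is a stereocentre, drawn with one defined configuration, and the imidate has no such centre. At the transition state the reacting atoms form a ring of six atoms, a chair.

By reaction energy is meant the difference between the reactant and the product, each at its lowest located minimum; the comparison is of electronic energies in the gas phase; the geometries come from B3LYP-D3(BJ)/def2-SVP and stay the same at both levels.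

This step's reaction energy reads -15.7 kcal/mol at B3LYP-D3(BJ)/def2-SVP and -15.1 kcal/mol at B3LYP-D3(BJ)/def2-TZVP, a shift of +0.6 kcal/mol.

For this class (279 counted steps), the shift has a median of +1.6 kcal/mol, eight of ten from +0.6 kcal/mol to +2.5 kcal/mol; this step is among those counted and lies at the lower end of that span.

With a further step of this class in hand, the estimate of the reaction energy at B3LYP-D3(BJ)/def2-TZVP is the value at B3LYP-D3(BJ)/def2-SVP plus 1.6 kcal/mol, with a margin of 1.0 kcal/mol, as far as that span reaches from the median; the margin tells how well the one level can stand in for the other in this class, not how accurate either is.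

Applied to this step, the rule turns -15.7 kcal/mol into -14.1 kcal/mol (plus 1.6 kcal/mol), where B3LYP-D3(BJ)/def2-TZVP gives -15.1 kcal/mol, a gap of 1.0 kcal/mol, inside the margin.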